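The forecaster could see the structures, the bonds that change, the level, the medium and the question. It could see no number from the calculation. I start from the same place, with the step as drawn: `N#Cc1ccc([N:2]=[N+:9]=[N-:3])cc1.C/[CH:1]=[CH:4]/CC#N>>C[C@H:1]1[N:2](c2ccc(C#N)cc2)[N:9]=[N:3][C@@H:4]1CC#N`.

As drawn, from left to right, this step is a 1,3-dipolar cycloaddition of an azide to an alkene.

Partner A is `N#Cc1ccc([N:2]=[N+:9]=[N-:3])cc1`, which bears N2, N3 and N9, and partner B is `C/[CH:1]=[CH:4]/CC#N`, which bears C1 and C4.

I read the structures. N2 carries the para-cyanophenyl ring. N9 is the central nitrogen and N3 the terminal one. C1 carries the methyl group and C4 the cyanomethyl group. Two bonds form, N2-C1 and N3-C4. C1-C4 drops to a single bond, and N2-N9 drops to a single bond. A ring of five atoms closes: C1, N2, N9, N3 and C4.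

Now I retell what came from these drawings alone. The forecaster judged the double bond nearly symmetric electronically. It reasoned that the cyano group would pull only mildly from one carbon away. It thought the cyanophenyl ring would make N3 somewhat electrophilic. The forecaster expected a barrier typical of an azide adding to a simple alkyl-substituted alkene. The aryl group on N2 should hold N2-C1 back a little. N3, as the electrophilic end, should bond a little earlier. Both ends of the alkene should behave nearly alike, so the forecaster expected N3-C4 to be only a little shorter than N2-C1. The forecaster expected the transition state to stand in the middle of the path, since both partners would have to reorganise their geometry.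

That is the forecast. I open the calculation. The path has a single stage. The saddle point comes with a single imaginary frequency of 380i cm-1.

I begin with the bond on N2. The optimised structure has N2-C1 measuring 2.17 Å at the transition state. The forecast of 2.25 Å for N2-C1 proved 0.08 Å too long, which counts as a hit.

Then comes N3-C4 measuring 2.11 Å. The forecast of 2.15 Å for N3-C4 proved 0.04 Å too long, which counts as a hit. In the finished ring I find N2-C1 measuring 1.47 Å at the product end of the path and N3-C4 measuring 1.48 Å.

Lengths alone leave me short of a measure of progress. So I need bond orders. By bond order is meant the Wiberg bond order in the IAO basis, by charge the IAO charge, at B3LYP-D3(BJ)/def2-SVP. The forming bonds show N2-C1 with a bond order of 0.31 at the transition state and N3-C4 with a bond order of 0.38. Among the bonds already present in the partners I find N2-N9 with a bond order of 1.38, C1-C4 with a bond order of 1.51 and N9-N3 with a bond order of 2.09.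

How far along is each forming bond? N2-C1 has covered 33% of the way to its product bond order, and N3-C4 has covered 38% of the way to its product bond order. The computed structure has a synchronicity of 0.92 at the transition state. The two forming bonds have made 36% of their change in bond order on average at the transition state. The blind forecast that the transition state would be central does not hold: the transition state is early.

Which way does charge move? Partner A has taken up 0.09 e of charge at the transition state, and partner B has given up 0.09 e of charge at the transition state.

I place the frontier orbitals next. Partner A has the HOMO of partner A at -6.9 eV at B3LYP-D3(BJ)/def2-SVP and the LUMO of partner A at -2.1 eV at B3LYP-D3(BJ)/def2-SVP. Partner B has the HOMO of partner B at -7.2 eV at B3LYP-D3(BJ)/def2-SVP and the LUMO of partner B at 0.1 eV at B3LYP-D3(BJ)/def2-SVP. The gap from the HOMO of partner B to the LUMO of partner A at B3LYP-D3(BJ)/def2-SVP, 5.1 eV, is smaller than the gap from the HOMO of partner A to the LUMO of partner B at B3LYP-D3(BJ)/def2-SVP, 7.0 eV.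

Now I commit to the energies. Unless the sentence names something else, read every energy as electronic energy at ωB97M-V/def2-TZVP on geometries from B3LYP-D3(BJ)/def2-SVP in the gas phase and every barrier as measured from the complex of the two partners.

The ring closure comes with a reaction energy that comes to -24.8 kcal/mol in electronic energy between the minima at the two ends of the path at ωB97M-V/def2-TZVP//B3LYP-D3(BJ)/def2-SVP in the gas phase.

What does it cost to reach the saddle point? I split the cost by partner. The electronic distortion energy of partner B at B3LYP-D3(BJ)/def2-SVP in the gas phase, 9.3 kcal/mol, is smaller than that of partner A, 23.0 kcal/mol. Against that cost stands an electronic interaction energy of -20.2 kcal/mol between the two distorted partners at the transition state at B3LYP-D3(BJ)/def2-SVP in the gas phase. The 23.0 kcal/mol of electronic energy to distort partner A, the 9.3 kcal/mol of electronic energy to distort partner B and the electronic interaction energy of -20.2 kcal/mol between them add up to the barrier of 12.1 kcal/mol in electronic energy above the separated molecules at B3LYP-D3(BJ)/def2-SVP in the gas phase.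

One number remains, the climb from the complex. The calculation gives a barrier of 25.3 kcal/mol in electronic energy above the complex of the two partners at ωB97M-V/def2-TZVP//B3LYP-D3(BJ)/def2-SVP in the gas phase. The blind forecast of 24.0 kcal/mol for the barrier in electronic energy above the complex of the two partners at ωB97M-V/def2-TZVP//B3LYP-D3(BJ)/def2-SVP in the gas phase proved 1.3 kcal/mol too low, which counts as a hit.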